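The question is which bonds change in the step `[H]/N=[C:5](/[NH:8]CC=C)[CH3:4]>>C=CC[N:8]=[C:5]=N.[CH4:4]`, and how its barrier stands among those of its class. C4-H8 has to form, while N8-H8 and C4-C5 have to break; N8-C5, drawn as a single bond in the reactant, rises to a double bond. A class means here the same pattern of bonds that form, break or change their order, between the same elements; its members are steps of two public data sets, computed anew.

The reactant is an amidine: acetamidine with an allyl group on one nitrogen. The amidine carbon, C5, bears three groups: the methyl carbon C4, the nitrogen N8, and an imino nitrogen joined to it by a double bond. That imino nitrogen carries one hydrogen and no label, and it stands doubly bonded to C5 on both sides of the arrow. N8 bears C5, H8 and the methylene end of the allyl group. C4 bears three hydrogens besides its bond to C5. The carbon-carbon double bond of the allyl group lies one methylene carbon away from N8, and none of its atoms is labelled. None of the drawn molecules contains a ring, and all are neutral as drawn.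

At the saddle point the reacting atoms C4, C5, N8 and H8 form a ring of four atoms.

One molecule gives two. The first is methane, whose new bond is C4-H8. The second is an allyl carbodiimide, in which C5 bears its two nitrogens alone, each through a double bond, and N8 bears the allyl group and no hydrogen.

The geometries come from B3LYP-D3(BJ)/def2-SVP; the barriers, electronic energies in the gas phase, count from the minimum at the reactant end of the path. Between B3LYP/def2-SVP and B3LYP-D3(BJ)/def2-SVP this step's barrier moves by +0.8 kcal/mol: from 91.5 kcal/mol to 92.3 kcal/mol. The 175 steps of its class computed alike show 0.0 kcal/mol in the median for that change, eight of ten between -0.5 kcal/mol and +0.6 kcal/mol: this step lies over the upper end of that span. The class's median move, 0.0 kcal/mol, is small: what counts on a next step of this class computed alike is the allowance: the barrier at B3LYP/def2-SVP with the median added came within 0.6 kcal/mol of the barrier at B3LYP-D3(BJ)/def2-SVP in eight of ten or more of these steps. On this step itself 91.5 kcal/mol with the median added gives 91.5 kcal/mol, 0.8 kcal/mol from the 92.3 kcal/mol at B3LYP-D3(BJ)/def2-SVP: outside that allowance; taken as it is, the barrier at B3LYP/def2-SVP misses that at B3LYP-D3(BJ)/def2-SVP by 0.8 kcal/mol; this step is one of the 175 steps counted.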